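The question is which bonds change in the step `COC(=O)[C:1]1=[C:5](C(=O)C(F)(F)F)[O:6][C:7](=[O:8])[C:10]1=[O:3]>>COC(=O)[C:1]([C:5](C(=O)C(F)(F)F)=[O:6])=[C:10]=[O:3].[C-:7]#[O+:8]`, and how high its barrier stands.

The reactant `COC(=O)[C:1]1=[C:5](C(=O)C(F)(F)F)[O:6][C:7](=[O:8])[C:10]1=[O:3]` is a five-membered ring of four carbons and one oxygen. C1 carries the ester group and C5 carries the trifluoroacetyl group, and these two neighbours share the one carbon-carbon double bond of the ring. O6 stands on C5 and links it to C7, a carbonyl carbon with O8 on it. C10, a ketone carbon with O3 on it, closes the ring between C7 and C1. C7 and C10 are thus adjacent carbonyl carbons.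

Two ring bonds run to C7: O6-C7 and C7-C10. These two bonds break, and C7 departs with O8 as carbon monoxide, `[C-:7]#[O+:8]`, drawn with a negative charge on C7 and a positive charge on O8. C7-O8 rises to a triple bond. The remaining atoms form the open chain `COC(=O)[C:1](=[C:10]=[O:3])[C:5](=[O:6])C(=O)C(F)(F)F`. At one end of the old ring, O6-C5 rises to a double bond, and C5 becomes a ketone carbon joined to the carbonyl carbon of the trifluoroacetyl group. C1-C5 drops to a single bond. C10-C1 rises to a double bond, and C10 ends with double bonds to C1 and to O3, a ketene unit, on a carbon that bears the ester group. No bond inside the ester group or the trifluoroacetyl group changes. No new bond joins atoms that were apart in the reactant, so one molecule simply comes apart into two. What barrier does this breakup of the ring have?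

No structure was relaxed in a solvent: each number there rests on single points at the gas-phase geometries and is set against the gas phase; energies are electronic, at B3LYP-D3(BJ)/def2-SVP, the barrier counted from the minimum at the reactant end of the path; 0.5 kcal/mol or less counts as about the same.

The calculation finds a barrier of 19.6 kcal/mol in the gas phase.

The atom that departs from the ring in this step is C7, with O8 on it.

In the conductor-like model acetonitrile raises the barrier by 1.7 kcal/mol and toluene raises it by 1.0 kcal/mol.

In SMD acetonitrile raises the barrier by 2.8 kcal/mol and toluene raises it by 1.7 kcal/mol.

Between the conductor-like model and SMD the barrier differs most for acetonitrile: by 1.1 kcal/mol, SMD's being the higher.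

The charges are IAO charges.

As drawn, the labelled atoms are the ring atoms C1, C5, O6, C7 and C10 and the carbonyl oxygens O3 and O8; at them O6-C7 and C7-C10 break, and O6-C5, C7-O8, C10-C1 and C1-C5 change in bond order.

Signs aside, the labelled atoms bear about as much charge at the transition state as at the reactant end of the path.

Of every 100 steps computed alike whose labelled atoms bear about as much charge, signs aside, at the transition state, acetonitrile in the conductor-like model lowers the barrier in 48, leaves it about the same in 35 and raises it in 17: this step is one of the 17 with the higher barrier; in SMD acetonitrile raises this step's barrier.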